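In the reactant `C1CC1S[C:6]([O:1][CH2:5][CH:2]=[CH2:3])=[S:7]`, the carbon C6 carries three neighbours: S7 through a double bond, the sulfur of a cyclopropylthio group, and O1, which bears an allyl group made up of the methylene carbon C5, the alkene carbon C2 and the terminal alkene carbon C3. In the product `C1CC1S[C:6](=[O:1])[S:7][CH2:3][CH:2]=[CH2:5]`, C6 is a carbonyl carbon with O1 as its doubly bonded oxygen, and it carries the cyclopropylthio group beside S7, which now bears the allyl group through the methylene carbon C3, with C5 as the terminal alkene carbon. As drawn, from left to right, this step is a [3,3] rearrangement of an O-allylic thiono compound to the S-allylic thiolo compound, drawn as one step. The new bond on the product side is S7-C3, between the sulfur of the reactant's thiocarbonyl group and its terminal alkene carbon. The bond that is gone is O1-C5, which tied the oxygen to the methylene carbon of the allyl group. C6-O1 rises to a double bond, and S7-C6 drops to a single bond. Within the allyl chain, C2-C3 drops to a single bond, and C5-C2 rises to a double bond. Hydrogen is the only substituent on C2, C3 and C5. The comparison is of electronic energies in the gas phase; by reaction energy is meant the difference between the reactant and the product, each at its lowest located minimum; the geometries come from B3LYP-D3(BJ)/def2-SVP and stay the same at both levels. From B3LYP-D3(BJ)/def2-SVP to B3LYP-D3(BJ)/def2-TZVP this step's reaction energy goes from -13.1 kcal/mol to -15.1 kcal/mol; the shift is -2.0 kcal/mol. Within the class, over 367 counted steps, shifts run from -2.7 kcal/mol to -1.8 kcal/mol in eight cases of ten, with a median of -2.3 kcal/mol; this step, one of those counted, lies inside that span. As to a further step of the class, take 2.3 kcal/mol off the value at B3LYP-D3(BJ)/def2-SVP, and the result estimates that step's reaction energy at B3LYP-D3(BJ)/def2-TZVP, with a margin of 0.5 kcal/mol, as far as that span reaches from the median; it is the shift's spread that the margin measures: how near either level comes to the true value is another matter. Worked on this step, -13.1 kcal/mol less 2.3 kcal/mol makes -15.4 kcal/mol; the value computed at B3LYP-D3(BJ)/def2-TZVP is -15.1 kcal/mol, a gap of 0.3 kcal/mol, inside the margin; the rule aside, 2.0 kcal/mol separates the value at B3LYP-D3(BJ)/def2-SVP from the value at B3LYP-D3(BJ)/def2-TZVP.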